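In the reaction `CC(=O)N/[C:3](=[CH:9]/[CH:2]=[CH2:1])[CH:8]=[CH2:7]>>CC(=O)N[C:3]1=[CH:8][CH2:7][CH2:1][CH:2]=[CH:9]1`, an acetamido group, bound through its nitrogen, sits on C3, an inner carbon of the six-carbon chain of the reactant, and the two ends of that chain, C1 and C7, are unsubstituted methylene ends. The step drawn here, read from left to right, is a 6 pi electrocyclic ring closure. The reactant is an open-chain triene with three carbon-carbon double bonds, between C1 and C2, between C9 and C3, and between C8 and C7. Single bonds link C2 to C9 and C3 to C8, so the double and single bonds alternate along the chain. C3 carries no hydrogen: its three neighbours are C9, C8 and the amide nitrogen. That nitrogen bears one hydrogen and the acetyl group, whose carbonyl carbon carries a methyl group. C9, C2 and C8 each bear one hydrogen, and C1 and C7 each bear two. At the double bond between C3 and C9, the chain carbons C2 and C8 are drawn on the same side, and the nitrogen stands on the side opposite C2. Between the two chain ends, C1-C7 forms, the one new bond of the step. C2-C9 and C3-C8 each rise to a double bond. C1-C2, C9-C3 and C8-C7 each drop to a single bond. The bonds of the acetamido group stay as drawn. The product has a six-membered carbon ring, a cyclohexadiene, in which C1 and C7 are now methylene carbons bonded to each other, and C3 bears the acetamido group as a ring carbon of one double bond. Gas phase, electronic energies, barriers from the reactant at its lowest located minimum; the geometries come from B3LYP-D3(BJ)/def2-SVP. The barrier of this step: 29.4 kcal/mol at B3LYP/def2-SVP; 27.9 kcal/mol at B3LYP-D3(BJ)/def2-SVP; the move, -1.5 kcal/mol. Over 171 steps of the class, computed alike, that change has a median of -1.5 kcal/mol; its middle eight tenths run from -3.3 kcal/mol to -1.0 kcal/mol: this step lies inside that span. What to allow for on a next step of this class computed alike: 1.8 kcal/mol around the barrier at B3LYP/def2-SVP with the class's median added, as in eight of ten or more of these steps. Tried on this step: 27.9 kcal/mol expected, 27.9 kcal/mol found at B3LYP-D3(BJ)/def2-SVP: off by 0.0 kcal/mol, inside the allowance.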